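`C=CC[N+:9](=[CH2:5])[O-:6].C1CC1[C:1]#[CH:7]`

Which bonds have to be made here, and which have to give way? C5-C1 forms and O6-C7 forms, joining `C=CC[N+:9](=[CH2:5])[O-:6]` to `[CH:7]#[C:1]C1CC1`. In the drawn structures C5-N9 drops to a single bond, and C1-C7, a triple bond in the alkyne, is a double bond in `C=CCN1CC(C2CC2)=CO1`. The labelled reaction is `C=CC[N+:9](=[CH2:5])[O-:6].C1CC1[C:1]#[CH:7]>>C=CC[N:9]1[CH2:5][C:1](C2CC2)=[CH:7][O:6]1`. C5 is the methylene end of the first molecule and O6 its negatively charged oxygen, with the positively charged N9 between them; C1 bears the cyclopropyl group and C7 is the terminal carbon with its hydrogen. At the saddle point the reacting atoms C5, N9, O6, C7 and C1 form a ring of five atoms.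

What has to be fixed before any energy can be quoted? The convention comes before the numbers: the level is B3LYP-D3(BJ)/def2-SVP in the gas phase and the energies are given in electronic energy, unless something else is named; a barrier is counted from the separated molecules. The saddle point and the minima on both sides were optimised at this level, and each of the other levels is a single point on those geometries.

How high is the climb at the geometry's own level? The calculation finds a 9.5 kcal/mol barrier in electronic energy above the separated molecules at B3LYP-D3(BJ)/def2-SVP in the gas phase. What do the same geometries give at each of the other levels, taken one by one? Next stands a 15.3 kcal/mol barrier in electronic energy above the separated molecules at B3LYP/6-31G(d)//B3LYP-D3(BJ)/def2-SVP in the gas phase. With the dispersion term in the name, the result is an 8.7 kcal/mol barrier in electronic energy above the separated molecules at B3LYP-D3(BJ)/6-31G(d)//B3LYP-D3(BJ)/def2-SVP in the gas phase. A change of functional in the name brings an 8.0 kcal/mol barrier in electronic energy above the separated molecules at PBE0-D3(BJ)/def2-SVP//B3LYP-D3(BJ)/def2-SVP in the gas phase. On the same geometries there is, to end the round, a 16.0 kcal/mol barrier in electronic energy above the separated molecules at ωB97X-D/def2-TZVP//B3LYP-D3(BJ)/def2-SVP in the gas phase.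

And what lies on the product side? At the geometry's own level there is a reaction energy in electronic energy between the separate, relaxed molecules of the two sides at B3LYP-D3(BJ)/def2-SVP in the gas phase that comes to -49.2 kcal/mol. The second level in the list has a reaction energy in electronic energy between the separate, relaxed molecules of the two sides at B3LYP/6-31G(d)//B3LYP-D3(BJ)/def2-SVP in the gas phase that comes to -45.3 kcal/mol. Then comes a reaction energy in electronic energy between the separate, relaxed molecules of the two sides at B3LYP-D3(BJ)/6-31G(d)//B3LYP-D3(BJ)/def2-SVP in the gas phase that comes to -51.5 kcal/mol. Next in the list stands a reaction energy in electronic energy between the separate, relaxed molecules of the two sides at PBE0-D3(BJ)/def2-SVP//B3LYP-D3(BJ)/def2-SVP in the gas phase that comes to -57.1 kcal/mol. The list closes with a reaction energy in electronic energy between the separate, relaxed molecules of the two sides at ωB97X-D/def2-TZVP//B3LYP-D3(BJ)/def2-SVP in the gas phase that comes to -48.1 kcal/mol.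

By how much, and which way, does each barrier differ from that of the geometry's own level? Set against B3LYP-D3(BJ)/def2-SVP, B3LYP/6-31G(d)//B3LYP-D3(BJ)/def2-SVP raises the barrier, counted from the separated molecules, by 5.8 kcal/mol, both in electronic energy in the gas phase. Set against B3LYP-D3(BJ)/def2-SVP, B3LYP-D3(BJ)/6-31G(d)//B3LYP-D3(BJ)/def2-SVP moves the barrier, counted from the separated molecules, by 0.8 kcal/mol, which counts as about the same, both in electronic energy in the gas phase. Set against B3LYP-D3(BJ)/def2-SVP, PBE0-D3(BJ)/def2-SVP//B3LYP-D3(BJ)/def2-SVP lowers the barrier, counted from the separated molecules, by 1.6 kcal/mol, both in electronic energy in the gas phase. Set against B3LYP-D3(BJ)/def2-SVP, ωB97X-D/def2-TZVP//B3LYP-D3(BJ)/def2-SVP raises the barrier, counted from the separated molecules, by 6.5 kcal/mol, both in electronic energy in the gas phase.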